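Notes to self on this cycloaddition, starting from what is drawn. The first partner is `CC(C)(C)[N+:2](=[CH2:8])[O-:3]`: N2 carries a tert-butyl group, a formal positive charge, a double bond to the methylene carbon C8 and a single bond to O3, which has the formal negative charge. The second is `FC(F)(F)[C:4]#[CH:7]`: C4 bears the trifluoromethyl group, and C7 is the terminal carbon with one hydrogen. The product `CC(C)(C)[N:2]1[CH2:8][C:4](C(F)(F)F)=[CH:7][O:3]1` is a five-membered ring. C8-C4 forms and O3-C7 forms. C8-N2 drops to a single bond, C4-C7 drops from a triple to a double bond, and the formal charges on N2 and O3 are gone in the product.

What would one say from the structures alone? The forecaster reasoned that the trifluoromethyl group pulls electrons out of the alkyne and makes it a good electrophilic partner. The forecaster thought that the reacting ends of both partners are open to approach. The barrier was therefore expected to sit under that of an alkyne without such a group. For the reaction energy, the forecaster argued that two strong sigma bonds replace an alkyne pi bond and the weak pi system of the other partner. It reasoned that alkyne pi bonds are weak, so an energy release beyond that of the alkene case was expected.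

Convention before any energy: what follows is electronic energy at ωB97M-V/def2-TZVP on geometries from B3LYP-D3(BJ)/def2-SVP in the gas phase wherever nothing else is named, with each barrier counted from the separated molecules. For the saddle point the calculation gives a barrier in electronic energy above the separated molecules at ωB97M-V/def2-TZVP//B3LYP-D3(BJ)/def2-SVP in the gas phase that comes to 5.9 kcal/mol. The blind forecast of 13.0 kcal/mol for the barrier in electronic energy above the separated molecules at ωB97M-V/def2-TZVP//B3LYP-D3(BJ)/def2-SVP in the gas phase came out 7.1 kcal/mol too high. The two sides of the equation are separated by a reaction energy of -58.2 kcal/mol in electronic energy between the separate, relaxed molecules of the two sides at ωB97M-V/def2-TZVP//B3LYP-D3(BJ)/def2-SVP in the gas phase. On that quantity, the blind forecast of -42.0 kcal/mol for the reaction energy in electronic energy between the separate, relaxed molecules of the two sides at ωB97M-V/def2-TZVP//B3LYP-D3(BJ)/def2-SVP in the gas phase came out 16.2 kcal/mol too high.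

Now the same saddle point in other kinds of energy. With vibrations at zero temperature included, going from electronic energy to electronic energy with zero-point energy at B3LYP-D3(BJ)/def2-SVP in the gas phase raises the barrier, counted from the separated molecules, by 1.3 kcal/mol. The enthalpy of activation is the gap in enthalpy between the saddle point and the reactants, meaning electronic energy plus zero-point and thermal terms. Here it is a barrier in enthalpy above the separated molecules at ωB97M-V/def2-TZVP//B3LYP-D3(BJ)/def2-SVP in the gas phase that comes to 6.8 kcal/mol. The next kind is a barrier in free energy (harmonic, 1 atm) above the separated molecules at ωB97M-V/def2-TZVP//B3LYP-D3(BJ)/def2-SVP in the gas phase that comes to 19.1 kcal/mol. Treating the low modes differently, I get a barrier in free energy (low modes after Grimme, 1 atm) above the separated molecules at ωB97M-V/def2-TZVP//B3LYP-D3(BJ)/def2-SVP in the gas phase that comes to 20.2 kcal/mol.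

Then the level, on fixed geometries: the barrier in electronic energy above the separated molecules in the gas phase, always with the saddle point and the minima on both sides as optimised at B3LYP-D3(BJ)/def2-SVP, comes to 0.7 kcal/mol at B3LYP-D3(BJ)/def2-SVP, 0.4 kcal/mol at B3LYP-D3(BJ)/6-31G(d), -0.7 kcal/mol at PBE0-D3(BJ)/def2-SVP and 5.9 kcal/mol at ωB97M-V/def2-TZVP. Against the geometry's own level, in electronic energy in the gas phase, the change from B3LYP-D3(BJ)/def2-SVP to B3LYP-D3(BJ)/6-31G(d)//B3LYP-D3(BJ)/def2-SVP moves the barrier, counted from the separated molecules, by 0.3 kcal/mol, which counts as about the same. For the other functional, in electronic energy in the gas phase, the change from B3LYP-D3(BJ)/def2-SVP to PBE0-D3(BJ)/def2-SVP//B3LYP-D3(BJ)/def2-SVP lowers the barrier, counted from the separated molecules, by 1.3 kcal/mol.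

Finally the standard state, which leaves me with a barrier in free energy (low modes after Grimme, 1 M) above the separated molecules at ωB97M-V/def2-TZVP//B3LYP-D3(BJ)/def2-SVP in the gas phase that comes to 18.3 kcal/mol.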